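You asked: how high is the barrier for this loss of carbon monoxide, and is it a single number?

Start with the drawing, `CC(=O)N(C)[C:3]1=[CH:1][C@@H:7]2CC[C@H:5]1[C:2]2=[O:9]`. C2 carries O9 as a ketone and bridges C5 and C7. Two methylene groups form the other saturated bridge between C5 and C7. C3 bears the nitrogen of the acetylated methylamino group and sits next to C5. Its double bond runs to C1, the neighbour of C7. In this step C7-C2 and C5-C2 break. C7-C1 rises to a double bond, C3-C5 rises to a double bond, and C1-C3 drops to a single bond. C2 leaves with O9 as carbon monoxide, and the ring that stays behind is `CC(=O)N(C)C1=CCCC=C1`.

What might one foresee from this? The forecaster reasoned that the compressed angle at C2 would be released as the ring became a cyclohexadiene. The forecaster reasoned that the triple bond of carbon monoxide and a conjugated diene should replace weaker single bonds, and it expected the electronic energy to fall. The forecaster judged that stretching both bonds to C2 at once would cost real energy.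

Now a convention, so that the energies can be compared. Unless something else is named, an energy here is an electronic energy at ωB97M-V/def2-TZVP on geometries from B3LYP-D3(BJ)/def2-SVP in the gas phase, and a barrier is counted from the reactant at its lowest located minimum. The calculation places the saddle point at a 35.8 kcal/mol barrier in electronic energy above the reactant at its lowest located minimum at ωB97M-V/def2-TZVP//B3LYP-D3(BJ)/def2-SVP in the gas phase. The blind forecast of 33.0 kcal/mol for the barrier in electronic energy above the reactant at its lowest located minimum at ωB97M-V/def2-TZVP//B3LYP-D3(BJ)/def2-SVP in the gas phase came out 2.8 kcal/mol too low.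

Next comes the other end of the step, the two separate products. They stand at a reaction energy of 6.7 kcal/mol in electronic energy between the separate, relaxed molecules of the two sides at ωB97M-V/def2-TZVP//B3LYP-D3(BJ)/def2-SVP in the gas phase. The blind forecast of -15.0 kcal/mol for the reaction energy in electronic energy between the separate, relaxed molecules of the two sides at ωB97M-V/def2-TZVP//B3LYP-D3(BJ)/def2-SVP in the gas phase came out 21.7 kcal/mol too low.

Now to your second question, since both the start of the count and the method can be varied. The path has a minimum at its reactant end, and the count can begin there. That start gives a 35.8 kcal/mol barrier in electronic energy above the minimum at the reactant end of the path at ωB97M-V/def2-TZVP//B3LYP-D3(BJ)/def2-SVP in the gas phase.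

Then keep the geometries and change the method. The barrier in electronic energy above the reactant at its lowest located minimum in the gas phase, always with the saddle point and the minima on both sides as optimised at B3LYP-D3(BJ)/def2-SVP, comes to 32.7 kcal/mol at B3LYP-D3(BJ)/def2-SVP, 29.6 kcal/mol at B3LYP-D3(BJ)/def2-TZVP, 33.6 kcal/mol at M06-2X/def2-TZVP, 37.1 kcal/mol at PBE0-D3(BJ)/def2-TZVP and 35.8 kcal/mol at ωB97M-V/def2-TZVP. Take each method in turn, starting from the level that supplied the geometries. Going from B3LYP-D3(BJ)/def2-SVP to B3LYP-D3(BJ)/def2-TZVP//B3LYP-D3(BJ)/def2-SVP, in electronic energy in the gas phase, lowers the barrier, counted from the reactant at its lowest located minimum, by 3.1 kcal/mol. Next, going from B3LYP-D3(BJ)/def2-SVP to M06-2X/def2-TZVP//B3LYP-D3(BJ)/def2-SVP, in electronic energy in the gas phase, moves the barrier, counted from the reactant at its lowest located minimum, by 0.9 kcal/mol, which counts as about the same. Finally, going from B3LYP-D3(BJ)/def2-SVP to PBE0-D3(BJ)/def2-TZVP//B3LYP-D3(BJ)/def2-SVP, in electronic energy in the gas phase, raises the barrier, counted from the reactant at its lowest located minimum, by 4.5 kcal/mol.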